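What happens between this pyrone and this alkyne, and what barrier should I allow for on a next step of the same class?

Let us start with what sits at the reacting atoms as drawn: `O=c1o[cH:5][cH:1][cH:8][cH:7]1.COC(=O)[C:3]#[C:6]C(F)(F)F>>COC(=O)[C:3]1=[C:6](C(F)(F)F)[C@H:5]2OC(=O)[C@@H:7]1[CH:8]=[CH:1]2`. As drawn, from left to right, this step is a Diels-Alder reaction of a 2-pyrone with an alkyne.

Take the pyrone slowly. It is a six-membered ring of five carbons and one oxygen, and it is a lactone: the ring oxygen is joined to a carbonyl carbon. The remaining four ring carbons run C5, C1, C8, C7, and each carries one hydrogen. C5 stands next to the ring oxygen. C7 stands next to the carbonyl carbon. The two ends of that stretch therefore sit on the two sides of the lactone unit.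

Now the alkyne. C3 carries the methyl ester group, C6 carries the trifluoromethyl group, and neither carbon bears a hydrogen. The two ends of the triple bond are thus different, and the labels tell us how they pair up: C3 joins C7, and C6 joins C5.

Two bonds form, C7-C3 and C5-C6. Written with localised double bonds, the pyrone has them at C1-C5 and C7-C8. C1-C5 drops to a single bond, and C7-C8 drops to a single bond. C8-C1, a single bond as drawn in the pyrone, rises to a double bond. C3-C6 drops from a triple to a double bond. No bond of the lactone unit breaks.

The product is bicyclic. A new six-membered carbon ring runs through C7, C3, C6, C5, C1 and C8, and the lactone unit bridges C5 and C7. C5 now bears the ring oxygen, one hydrogen, C1 and C6. C7 bears the carbonyl carbon, one hydrogen, C8 and C3.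

Geometries from B3LYP-D3(BJ)/def2-SVP; on them electronic energies in the gas phase, barriers from the separated molecules. The barrier of this step: 11.5 kcal/mol at B3LYP-D3(BJ)/def2-SVP; 15.8 kcal/mol at ωB97M-V/def2-TZVP; the move, +4.3 kcal/mol. Its class, 77 steps computed alike, has a median of +4.7 kcal/mol for that change, with eight of ten from +4.0 kcal/mol to +8.1 kcal/mol: this step lies inside that span. For a next step of this class computed alike: add the class's median to the barrier at B3LYP-D3(BJ)/def2-SVP and allow for 3.4 kcal/mol: in eight of ten or more of these steps the sum lay that near the barrier at ωB97M-V/def2-TZVP. For this step the sum is 16.2 kcal/mol and the barrier at ωB97M-V/def2-TZVP 15.8 kcal/mol: 0.4 kcal/mol apart, within the allowance; taken as it is, the barrier at B3LYP-D3(BJ)/def2-SVP misses that at ωB97M-V/def2-TZVP by 4.3 kcal/mol; this step is itself among the 77 steps counted.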